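How much of the new ring bond exists when this step passes its transition state? The reaction as drawn is `CC(C)(C)[C:7]([C-:1](C#N)[N+:6](C)=[CH2:8])=[O:4]>>CC(C)(C)[C:7]1=[C:1](C#N)[N:6](C)[CH2:8][O:4]1`. As drawn, from left to right, this step is a ring closure of an acyl azomethine ylide to a 4-oxazoline. On the left, C1 bears a formal negative charge and the cyano group, and N6 bears a formal positive charge, a methyl group and a double bond to the methylene carbon C8. C1 is also joined to C7, the carbonyl carbon, which carries the tert-butyl group and a double bond to the oxygen O4. On the right stands a five-membered ring that holds one oxygen and one nitrogen, and both formal charges are gone. One bond is drawn as new: C8-O4 forms. The drawing rewrites others as well: N6-C8 drops to a single bond, C7-O4 drops to a single bond, and C1-C7 rises to a double bond. What is the length of the new bond at the saddle point, how do its neighbours stand there, and does charge shift on C8 and O4?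

Bond orders are Wiberg bond orders in the IAO basis and charges are IAO charges, at B3LYP-D3(BJ)/def2-SVP. The optimised transition state has a C8-O4 distance of 2.03 Å at the transition state, and the finished ring has a C8-O4 distance of 1.46 Å at the product end of the path. The new link shows a C8-O4 bond order of 0.37 at the transition state. C8-O4 stands at 34% of its change in bond order. And the drawn bonds around it? The saddle point has an N6-C8 bond order of 1.45, a C7-O4 bond order of 1.47 and a C1-C7 bond order of 1.33. This is an early transition state, and the path runs in two stages through a single transition state, with no minimum between them.

Which of the two closing atoms changes its charge on the way there? The computed path has C8 with a charge of -0.19 e at the reactant end of the path and C8 with a charge of -0.02 e at the transition state. Its other end shows O4 with a charge of -0.47 e at the reactant end of the path and O4 with a charge of -0.43 e at the transition state.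

What does the climb cost, and where does the step end? Unless something else is named, an energy here is an electronic energy at ωB97X-D/def2-TZVP on geometries from B3LYP-D3(BJ)/def2-SVP in the gas phase, and a barrier is counted from the reactant at its lowest located minimum. The calculation gives a 7.2 kcal/mol barrier in electronic energy above the reactant at its lowest located minimum at ωB97X-D/def2-TZVP//B3LYP-D3(BJ)/def2-SVP in the gas phase. The step ends with a reaction energy in electronic energy between the separate, relaxed molecules of the two sides at ωB97X-D/def2-TZVP//B3LYP-D3(BJ)/def2-SVP in the gas phase that comes to -9.5 kcal/mol.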